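`O=[N+]([O-])c1ccc([C:3]([CH:2]=[CH2:9])=[N+:6]=[N-:8])cc1`

C3 stands at the centre of the starting material and carries three groups: a phenyl ring with a nitro group para to C3, a diazo group bound through N6, and a vinyl group bound through C2. The step as drawn is `O=[N+]([O-])c1ccc([C:3]([CH:2]=[CH2:9])=[N+:6]=[N-:8])cc1>>O=[N+]([O-])c1ccc([C:3]2=[CH:2][CH2:9][N:8]=[N:6]2)cc1`. The diazo unit runs from C3 through N6 to N8, with a formal positive charge on N6 and a formal negative charge on the terminal atom N8. The vinyl unit runs from C3 through C2 to C9; C2 bears one hydrogen, and C9 is a methylene end with two hydrogens. Both arms start at C3, and the chain N8, N6, C3, C2, C9 counts five atoms, so a bond between its two ends closes a ring. The product as drawn contains a five-membered ring of three carbons and two nitrogens. In that ring N6 stays bound to C3, and C9 is a methylene group that stands between C2 and N8. The double bond of the vinyl group now lies between C2 and C3, and the two nitrogens share a double bond. The formal charges of the diazo unit are gone from the ring as drawn, while the nitro group looks the same on both sides. Of the bonds as drawn, C9-N8 is the one that forms, and no bond breaks. The question now is how high the saddle point of this closure stands.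

No structure was relaxed in a solvent: each number there rests on single points at the gas-phase geometries and is set against the gas phase; energies are electronic, at B3LYP-D3(BJ)/def2-SVP, the barrier counted from the minimum at the reactant end of the path; 0.5 kcal/mol or less counts as about the same. For this closure the calculation gives a barrier of 24.2 kcal/mol in the gas phase. In acetonitrile the conductor-like model lowers the barrier by 0.1 kcal/mol and SMD lowers it by 0.8 kcal/mol: the first counts as about the same as in the gas phase. C3 carries the nitrophenyl ring at both ends of this path. In toluene the conductor-like model leaves the barrier unchanged to the tenth of a kcal/mol and SMD lowers it by 0.6 kcal/mol: the first counts as about the same as in the gas phase. C9 and N8 are the atoms that the new bond joins. Between the two solvents in the conductor-like model the barrier differs by 0.1 kcal/mol, which counts as about the same. By charge is meant the IAO charge. The labelled atoms are C3, C2 and C9 of the carbon chain and N6 and N8 of the diazo unit: C9-N8 forms, C2-C3 rises to a double bond, C9-C2 and C3-N6 drop to single bonds, and N6-N8, drawn double on both sides, changes in its computed bond order. The labelled atoms bear 0.25 e less charge, whatever its sign, at the transition state than at the reactant end of the path. Take 100 steps computed alike whose labelled atoms bear over 0.10 e less charge, signs aside, at the transition state: acetonitrile in the conductor-like model lowers the barrier in 31 of them, leaves it about the same in 36 and raises it in 33; this step is among the 36 with about the same barrier; in SMD acetonitrile lowers this step's barrier.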